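Student: Can you walk me through the step I drew?

Tutor: What does the transition state of your step look like, and how much does it cost? Your step is this: `c1c(ccc(-c2cnn3c4c(cnc32)C[N:7]([C@]4(C)Cc2cc(ccc2)F)CCC[CH2:9][Br:3])c1)C(F)(F)F>>C(F)(F)(F)c1ccc(cc1)-c1cnn2c3c(C[N+:7]4([C@@]3(Cc3cccc(F)c3)C)CCC[CH2:9]4)cnc21.[Br-:3]`. The reaction is a cyclisation in which an amine displaces bromide from its own chain.

Read the labels. In the reactant, N7 is bonded to three carbons: two in its ring and one that opens a chain of four carbons. C9 is the terminal carbon of that chain and carries Br3. One ring neighbour of N7 is a methylene carbon; the other carries a methyl group and a fluorobenzyl group. Two bonds change: N7-C9 forms and C9-Br3 breaks. The product has a formal positive charge on N7, with bromide as a separate anion. The new ring of the product has five members.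

How long are these two bonds at the saddle point? For the carbon-bromine bond, the computed structure shows a C9-Br3 separation of 1.95 Å at the reactant end of the path. The saddle point shows lengths of 1.95 Å for N7-C9 and 2.54 Å for C9-Br3 at the transition state. On the other side stands N7-C9 at 1.52 Å at the end of the path.

How much bonding do those lengths carry? For that question, the Wiberg bond orders were computed with GFN2-xTB. The calculation yields an N7-C9 bond order of 0.38 at the transition state beside a C9-Br3 bond order of 0.51.

Now the cost, and where the step finishes. For the energies, values are gas-phase free energy (1 atm, 298 K, low modes treated after Grimme), measured from the minimum at the start of the path, where nothing else is named. The origin of both geometries and energies is the neural network potential OrbMol v2. The climb comes out as a 31.8 kcal/mol barrier. For the whole step, the computed figure is a reaction energy of 9.9 kcal/mol, between the minima at either end, where the products stay together as an ion pair. The barrier rests on a single starting conformer. The potential imitates ωB97M-V with def2-TZVPD. The reaction energy is uphill only because nothing solvates the ions in the gas phase: in a polar solvent such a ring closure runs downhill, to the ammonium salt.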